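Start with what hangs on the reacting atoms in `N#CC/C=[C:3]1/[CH2:4][C:8](=O)[O:5]1>>N#CCC=[C:3]=[O:5].O=[C:8]=[CH2:4]`. As drawn, from left to right, this step is a [2+2] cycloreversion of a 4-alkylidene beta-lactone to two ketenes. The molecule on the left is a small ring with a side chain, and the ring has four atoms: C3, C4, C8 and O5. C3 is the ring carbon with the exocyclic double bond: single bonds join it to O5 and C4, and its double bond goes to an unlabelled carbon outside the ring. That outside carbon bears one hydrogen and a methylene group, and the methylene group carries the cyano group at the end of the side chain. C4 is a plain ring methylene with two hydrogens, placed between C3 and C8. C8 is the carbonyl carbon of the lactone: it holds a doubly bonded oxygen outside the ring and is joined to C4 and to O5. O5 is the ring oxygen, and it links C8 and C3.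

Two ring bonds break, C4-C3 and C8-O5, and these two share no atom. The other two ring bonds stay in place: C4-C8 rises to a double bond, and O5-C3 rises to a double bond. The cyano group and its methylene take part in none of these changes. On the right the ring is gone and two open molecules stand apart. In `N#CCC=[C:3]=[O:5]`, C3 now bears a double bond to O5 beside its double bond to the side-chain carbon. In `[CH2:4]=[C:8]=O`, C8 now bears a double bond to C4 beside its double bond to the carbonyl oxygen, and C4 is a methylene end.

In this class one molecule passes through the saddle point; level, geometries and harmonic frequencies: B3LYP-D3(BJ)/def2-SVP, gas phase; both barriers count from the reactant at its lowest located minimum. Zero-point energy is what a molecule's vibrations keep at absolute zero; a barrier takes in its change from starting point to saddle point. This reaction's barrier: 46.0 kcal/mol in electronic energy, 43.3 kcal/mol with zero-point energy; the correction is -2.7 kcal/mol. In the 55 reactions counted for this class the median correction is -2.8 kcal/mol, four in five from -3.1 kcal/mol to -2.6 kcal/mol. Among these reactions a correction of -2.8 kcal/mol brought the electronic barrier to the one with zero-point energy, within a margin of 0.3 kcal/mol, in at least four cases in five. For this reaction the median correction gives 43.2 kcal/mol, the computed barrier 43.3 kcal/mol: a gap of 0.1 kcal/mol, inside the margin.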